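`C1CO[B:7]([CH2:4][CH:1]=[CH2:5])O1.FC(F)[CH:8]=[O:9]`

The ring in which the bonds change has six atoms, B7, C4, C1, C5, C8 and O9, and the reaction is drawn as `C1CO[B:7]([CH2:4][CH:1]=[CH2:5])O1.FC(F)[CH:8]=[O:9]>>FC(F)[C@@H:8]([CH2:5][CH:1]=[CH2:4])[O:9][B:7]1OCCO1`. One partner is an allyl boronate. Its boron, B7, stands in a five-membered ring with two oxygen atoms and two methylene carbons, and its third bond goes to the methylene carbon C4 of the allyl group, whose middle carbon C1 is double-bonded to the methylene end C5. The other partner is difluoroacetaldehyde, in which the carbonyl carbon C8 carries a hydrogen and a difluoromethyl group and is double-bonded to O9. The methylene end of the allyl group attacks the carbonyl carbon: C5-C8 forms. The carbonyl oxygen binds to boron: B7-O9 forms, and O9-C8 drops to a single bond. At the other end of the allyl group, C4-B7 breaks, C5-C1 drops to a single bond and C1-C4 rises to a double bond. C8 is then a stereocentre bearing the hydrogen, the difluoromethyl group, O9 and the new allyl chain, joined through C5, and B7 bears three oxygen atoms.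

A card (the numbers of one class's reactions, counted together) of this reaction's class rests on 37 reactions that we have computed ourselves; each is, as drawn, an allylboration of an aldehyde; these reactions all pair 2-allyl-1,3,2-dioxaborolane with an aliphatic aldehyde, or a dimethyl allylic boronate with an aliphatic aldehyde or oxazole-2-carbaldehyde; where a reaction has more than one path, the card counts the one that passes through a boat-shaped saddle point. Energies are electronic energies at ωB97M-V/def2-TZVP//B3LYP-D3(BJ)/def2-SVP in the gas phase; a barrier counts from the separated molecules. From 9.1 kcal/mol to 14.3 kcal/mol run the middle eight tenths of the card's barriers; the median of all is 11.7 kcal/mol. Tried on its own members, each left out in turn, the median of the others misses the calculated barrier by 1.8 kcal/mol on the mean; 62% of these estimates lie within two kcal/mol. For this reaction the estimate, the median of the other members, is 11.7 kcal/mol. For this reaction the calculation gives a barrier of 10.6 kcal/mol. That lies inside the span of the card's middle eight tenths. By 1.1 kcal/mol the estimate is too high: a miss smaller than the card's mean error, 1.8 kcal/mol. At the saddle point, C5-C8 measures 2.22 Å to 2.38 Å in eight of ten of the card's reactions, 2.27 Å by the card's estimate and 2.37 Å in the calculation; B7-O9 measures 1.52 Å to 1.62 Å in eight of ten of the card's reactions, 1.56 Å by the card's estimate and 1.61 Å in the calculation; C4-B7 measures 1.72 Å to 1.81 Å in eight of ten of the card's reactions, 1.77 Å by the card's estimate and 1.71 Å in the calculation.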